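`Cl[C:2]1=[CH:1][CH:9]=[CH:8]C1.FC(F)C[CH:6]=[O:4]`

How does the group on C2 of a cyclopentadiene change the barrier when the diene adds across the carbon-oxygen double bond of the aldehyde `O=CCC(F)F`?

Take the chloro member first, `Cl[C:2]1=[CH:1][CH:9]=[CH:8]C1.FC(F)C[CH:6]=[O:4]>>FC(F)C[C@H:6]1[C@:2]2(Cl)C[C@@H:8]([CH:9]=[CH:1]2)[O:4]1`. In its diene `Cl[C:2]1=[CH:1][CH:9]=[CH:8]C1`, C2 carries the chlorine, and C8, at the other end of the diene, carries a hydrogen; the ring methylene joins these two atoms. In the aldehyde, C6 carries a hydrogen and the chain that ends in the difluoromethyl group, and O4 is the carbonyl oxygen. In every member C2-C6 forms and C8-O4 forms, and the reacting atoms make a ring of six atoms at the transition state. C1-C9 rises to a double bond; C2-C1 drops to a single bond, C9-C8 drops to a single bond, and C6-O4 drops to a single bond.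

The other three dienes are `C[C:2]1=[CH:1][CH:9]=[CH:8]C1` in the methyl member, `CC[C:2]1=[CH:1][CH:9]=[CH:8]C1` in the ethyl member and `CO[C:2]1=[CH:1][CH:9]=[CH:8]C1` in the methoxy member. The group that varies sits directly on C2, a reacting atom. Methyl and ethyl are attached through carbon, methoxy through oxygen, and the chloro member has chlorine itself on that atom.

The forecaster reasoned that the lone pair of the methoxy group would feed the diene and give the lowest barrier. The forecaster judged that methyl and ethyl would be weaker donors and would add size at C2. It expected that ethyl would cost a little more than methyl because its extra carbon would have to be turned away from the aldehyde. The forecaster argued that chlorine would withdraw electrons from the diene and leave that member with the highest barrier.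

For the energies, unless something else is named, barriers are counted from the separated molecules and given in electronic energy, in the gas phase, at ωB97M-V/def2-TZVP//B3LYP-D3(BJ)/def2-SVP. The blind forecast that the barriers would rise in the order the methoxy member, the methyl member, the ethyl member and the chloro member does not hold: in rising order of the barrier in electronic energy above the separated molecules at ωB97M-V/def2-TZVP//B3LYP-D3(BJ)/def2-SVP in the gas phase: the chloro member, 18.5 kcal/mol, and the ethyl member, 18.9 kcal/mol, and the methyl member, 18.9 kcal/mol, about the same; the methoxy member, 20.9 kcal/mol. Across the series the calculation gives a range of 2.4 kcal/mol between the lowest and the highest value of the barrier in electronic energy above the separated molecules at ωB97M-V/def2-TZVP//B3LYP-D3(BJ)/def2-SVP in the gas phase in the series. The same structures also come with a range of 4.0 kcal/mol between the lowest and the highest value of the barrier in electronic energy above the separated molecules at B3LYP-D3(BJ)/def2-SVP in the gas phase in the series.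

Which other quantity can be set beside these barriers? Take the reaction energy first. In rising order of the reaction energy in electronic energy between the separate, relaxed molecules of the two sides at ωB97M-V/def2-TZVP//B3LYP-D3(BJ)/def2-SVP in the gas phase: the chloro member, -15.2 kcal/mol, and the methyl member, -14.6 kcal/mol, and the ethyl member, -14.2 kcal/mol, about the same; the methoxy member, -10.4 kcal/mol.

Now the transition states, where the bond orders are of Wiberg's kind, in the IAO basis, at B3LYP-D3(BJ)/def2-SVP. The transition state is central in all four members. The two forming bonds stand with C2-C6 at 1.95 Å and C8-O4 at 2.07 Å at the transition state of the methyl member, and with C2-C6 at 1.95 Å and C8-O4 at 2.07 Å at the transition state of the ethyl member. The optimised structures of the remaining two have C2-C6 at 1.97 Å and C8-O4 at 2.06 Å at the transition state of the methoxy member, and C2-C6 at 1.95 Å and C8-O4 at 2.08 Å at the transition state of the chloro member.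

How far have these bonds come in each member? The two forming bonds have made 46% of their change in bond order on average at the transition state of the methyl member, and the two forming bonds have made 46% of their change in bond order on average at the transition state of the ethyl member. In the same way, the two forming bonds have made 45% of their change in bond order on average at the transition state of the methoxy member, and the two forming bonds have made 45% of their change in bond order on average at the transition state of the chloro member. Within the alkyl pair, C2-C6 is further along than C8-O4 at the transition state of the methyl member, and at the transition state of the ethyl member, C8-O4 is less advanced than C2-C6.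

How evenly do the two bonds change? The computed structures come with a synchronicity of 0.81 at the transition state of the methyl member and a synchronicity of 0.80 at the transition state of the ethyl member. Next stand a synchronicity of 0.85 at the transition state of the methoxy member and a synchronicity of 0.81 at the transition state of the chloro member.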